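Which bonds have to change in `CO[C:3]1=[CH:9][C@H:6](c2ccoc2)[C:8]1=O>>CO[C:3](/[CH:9]=[CH:6]\c1ccoc1)=[C:8]=O`? The ring as drawn has four atoms: C3, C9, C6 and C8. The methoxy group stands on C3, the carbonyl oxygen on C8 and the furan ring on C6. C8-C6 breaks, and that opens the ring. No new bond forms between atoms that were apart. The rest is a reshuffling among bonds that are already there: C8-C3 rises to a double bond, C9-C6 rises to a double bond, and C3-C9 drops to a single bond. As drawn, from left to right, this step is an electrocyclic ring opening of a cyclobutenone to a vinylketene.

What has to be known about this step? Two things at the least: how high the saddle point stands above the ring, and where the open product lies against it. A careful reader then has a third question: what does each level of theory give for those two numbers? The saddle point and the minima on both sides were optimised at B3LYP-D3(BJ)/def2-SVP, and every other level named here is a single point on those geometries. Here the level is B3LYP-D3(BJ)/def2-SVP in the gas phase, energies are told in electronic energy and a barrier is measured from the minimum at the reactant end of the path, save where something else is named.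

The natural place to start is the level of the geometries themselves. There the calculation finds a 29.7 kcal/mol barrier at B3LYP-D3(BJ)/def2-SVP in the gas phase, in electronic energy, above the minimum at the reactant end of the path. And the open product? For the two ends of the path, the same structures yield a reaction energy of 9.3 kcal/mol at B3LYP-D3(BJ)/def2-SVP in the gas phase, in electronic energy, between the minima at the two ends of the path.

What happens if only the basis set is exchanged? The next level differs from the geometry's own in that one respect. On those geometries it gives a 29.4 kcal/mol barrier at B3LYP-D3(BJ)/6-31G(d)//B3LYP-D3(BJ)/def2-SVP in the gas phase, in electronic energy, above the minimum at the reactant end of the path. Beside that barrier stands a reaction energy of 10.0 kcal/mol at B3LYP-D3(BJ)/6-31G(d)//B3LYP-D3(BJ)/def2-SVP in the gas phase, in electronic energy, between the minima at the two ends of the path. How does the barrier compare with the starting value? From B3LYP-D3(BJ)/def2-SVP to B3LYP-D3(BJ)/6-31G(d)//B3LYP-D3(BJ)/def2-SVP the barrier, counted from the minimum at the reactant end of the path, moves by 0.3 kcal/mol: the two values count as about the same; both barriers are in electronic energy in the gas phase.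

Now hold that basis set and exchange the functional. What number stands for the barrier then? On the same geometries the answer comes out as a 34.9 kcal/mol barrier at M06-2X/6-31G(d)//B3LYP-D3(BJ)/def2-SVP in the gas phase, in electronic energy, above the minimum at the reactant end of the path. The ends of the path are separated by a reaction energy of 12.8 kcal/mol at M06-2X/6-31G(d)//B3LYP-D3(BJ)/def2-SVP in the gas phase, in electronic energy, between the minima at the two ends of the path. Set against the geometry's own level, from B3LYP-D3(BJ)/def2-SVP to M06-2X/6-31G(d)//B3LYP-D3(BJ)/def2-SVP the barrier, counted from the minimum at the reactant end of the path, rises by 5.2 kcal/mol; both barriers are in electronic energy in the gas phase.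

Two levels remain, and they share a basis set of their own. What does the first of them report? On those geometries it comes to a 34.6 kcal/mol barrier at ωB97M-V/def2-TZVP//B3LYP-D3(BJ)/def2-SVP in the gas phase, in electronic energy, above the minimum at the reactant end of the path, and its product end stands at a reaction energy of 13.1 kcal/mol at ωB97M-V/def2-TZVP//B3LYP-D3(BJ)/def2-SVP in the gas phase, in electronic energy, between the minima at the two ends of the path. The comparison is the same one as before: from B3LYP-D3(BJ)/def2-SVP to ωB97M-V/def2-TZVP//B3LYP-D3(BJ)/def2-SVP the barrier, counted from the minimum at the reactant end of the path, rises by 4.9 kcal/mol; both barriers are in electronic energy in the gas phase.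

And the last? On the same geometries it delivers a 35.1 kcal/mol barrier at ωB97X-D/def2-TZVP//B3LYP-D3(BJ)/def2-SVP in the gas phase, in electronic energy, above the minimum at the reactant end of the path, with a reaction energy of 13.3 kcal/mol at ωB97X-D/def2-TZVP//B3LYP-D3(BJ)/def2-SVP in the gas phase, in electronic energy, between the minima at the two ends of the path. One check remains, against the starting value: from B3LYP-D3(BJ)/def2-SVP to ωB97X-D/def2-TZVP//B3LYP-D3(BJ)/def2-SVP the barrier, counted from the minimum at the reactant end of the path, rises by 5.4 kcal/mol; both barriers are in electronic energy in the gas phase.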